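Start with what the drawing gives you, the groups on and next to the atoms that react: `CC(C)(C)[C:7]1=[CH:3][C@:9]2(C(F)(F)F)[C:8](=O)[O:2][C@H:10]1[CH:5]=[CH:6]2>>O=[C:8]=[O:2].CC(C)(C)[c:7]1[cH:10][cH:5][cH:6][c:9](C(F)(F)F)[cH:3]1`. The step drawn here, read from left to right, is a retro-Diels-Alder loss of carbon dioxide from the bicyclic adduct of a 2-pyrone and an alkyne.

Which groups do you see on the left? A trifluoromethyl group sits on C9, and C9 also carries C8, the carbonyl carbon, along with C3 and C6. A tert-butyl group sits on C7, which has C10 on one side and C3 on the other. C10 bears one hydrogen and the ring oxygen O2, and C3, C5 and C6 bear one hydrogen each.

How is the skeleton built? C9 and C10 are the two bridgeheads, and three bridges of two atoms each run between them: C3 and C7 joined by a double bond, C6 and C5 joined by a double bond, and the ester link of C8 and O2, where C8 also carries the carbonyl oxygen. Each pair of bridges makes a six-membered ring.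

Which bonds break? Two of them: C9-C8 and C10-O2. These are the two bonds that tie the ester link to the bridgeheads. With both gone, that link stands as a molecule of its own, and O2-C8 rises to a double bond.

And the ring of six carbons that stays? C9-C6, C9-C3, C5-C10 and C10-C7, drawn single on the left, gain double-bond character. C6-C5 and C3-C7, drawn double on the left, become bonds of the new benzene ring. In that ring C9 bears the trifluoromethyl group as its one substituent, C10 bears its hydrogen alone, and C3 stands between the two groups.

B3LYP-D3(BJ)/def2-SVP for energies, geometries and harmonic frequencies alike, an ideal gas at 298.15 K and 1 atm; in this class one molecule passes through the saddle point, and barriers count from the reactant at its lowest located minimum. A Gibbs free energy of activation adds to the electronic barrier the changes in zero-point energy, thermal enthalpy and, times minus the temperature, entropy. 15.3 kcal/mol in electronic energy, 13.4 kcal/mol in free energy: a correction of -1.9 kcal/mol. One molecule keeps its translation and nearly all its rotation: the entropy term alone comes to -0.4 kcal/mol. Four in five of 163 counted reactions of the class show a correction from -2.2 kcal/mol to -1.5 kcal/mol, median -1.9 kcal/mol; here it lies inside that range. Taking 1.9 kcal/mol off the electronic barrier of each of these reactions gave the one in free energy to within 0.4 kcal/mol in at least four cases in five: the margin to keep. Here: 13.4 kcal/mol with the median correction, 13.4 kcal/mol by the calculation: 0.0 kcal/mol apart, inside the margin.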